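I start with the bonds in `CC(=O)/[CH:1]=[CH:7]/[CH2:6][N:5]=[N+:3]=[N-:8]>>CC(=O)[C@@H:1]([CH:7]=[CH2:6])[N:8]=[N+:3]=[N-:5]`: N8-C1 forms and N5-C6 breaks. The step drawn here, read from left to right, is a [3,3]-sigmatropic shift of an allylic azide (Winstein rearrangement). Now I read the drawing atom by atom. On the left, C6 is a methylene carbon that holds the azide through N5. C1 carries the acetyl group and is doubly bonded to C7. On the right, C1 holds the azide through N8, and C7 is doubly bonded to C6, which is now a methylene end. So the carbon double bond has moved: C6-C7 rises to a double bond, and C7-C1 drops to a single bond. The azide has turned round as well. N5 is bonded to carbon on the left and terminal on the right. N8 is terminal on the left and bonded to carbon on the right. N3 stays in the middle.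

I write down what is open. Does the path stop at an intermediate? How long are the two reacting bonds at the saddle point? Which one moves first? How high is the climb, and where does the step end?

I take the intermediate question straight away. The path runs in one stage. Next I look at the saddle point, which has lengths of 2.10 Å for N8-C1 and 2.17 Å for N5-C6 at the transition state. The ends of the path give the scale: N5-C6 measuring 1.48 Å at the reactant end of the path, and N8-C1 measuring 1.48 Å at the product end of the path.

How far has each bond come? The charges are IAO charges and the bond orders are of Wiberg's kind, in the IAO basis, at B3LYP-D3(BJ)/def2-SVP. I note N8-C1 with a bond order of 0.36 at the transition state and N5-C6 with a bond order of 0.32. N8-C1 has made 39% of its change in bond order, and N5-C6 has made 67% of its change in bond order. Which one moves first? Along the path N5-C6 changes before N8-C1. Where does the saddle point lie between the two ends? The two forming and breaking bonds have made 53% of their change in bond order on average at the transition state, and the saddle point is central.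

Which way does charge shift as N8 meets C1? The charge runs from -0.18 e on N8 at the reactant end of the path to -0.30 e on N8 at the transition state. At the other end of the new bond, I compare -0.20 e on C1 at the reactant end of the path with -0.09 e on C1 at the transition state.

Now the height. What follows is electronic energy at ωB97M-V/def2-TZVP on geometries from B3LYP-D3(BJ)/def2-SVP in the gas phase wherever nothing else is named, with each barrier counted from the reactant at its lowest located minimum. The climb comes out as a barrier of 28.5 kcal/mol in electronic energy above the reactant at its lowest located minimum at ωB97M-V/def2-TZVP//B3LYP-D3(BJ)/def2-SVP in the gas phase. Where does the step end? For the two sides, the calculation has a reaction energy in electronic energy between the separate, relaxed molecules of the two sides at ωB97M-V/def2-TZVP//B3LYP-D3(BJ)/def2-SVP in the gas phase that comes to 2.8 kcal/mol.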